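The forecaster saw two drawn structures, the bonds that change between them, and the shape asked for. It saw no energy, no length and no bond order. The starting material is `COC/[CH:3]=[CH:2]/[O:1][CH2:7]/[CH:8]=[CH:4]\C` and the product is `COC[C@H:3]([C@@H:4](C)[CH:8]=[CH2:7])[CH:2]=[O:1]`.

What do the drawings alone say? O1 links a vinyl carbon, C2, to an allylic methylene, C7. C3 carries a methoxymethyl group and C4 carries a methyl group. C3-C4 forms and O1-C7 breaks. The oxygen ends as the oxygen of an aldehyde, and C7 ends as a terminal methylene: C2-O1 and C7-C8 become double bonds, while C3-C2 and C8-C4 become single bonds. The reacting atoms form a ring of six atoms at the transition state, and that ring is a boat.

How high did the forecaster think the climb would be? The forecaster reasoned from an intrinsic barrier for the chair form of a simple ether of this kind. It reasoned that the two substituents on the joining carbons should take a small amount off that value. The boat was expected to add a penalty of its own, and the guessed barrier was the result of these three steps.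

What did it think of the geometry? The forecaster reasoned that the oxygen would accept charge readily, so that the cleavage of the carbon-oxygen bond should run in front of the making of the carbon-carbon bond. It therefore expected a stretched O1-C7 and a C3-C4 distance that would still be long. The forecaster thought that the boat should be somewhat more open than the chair, and it judged that this would support both lengths.

Where on the path did it place the saddle point? The forecaster judged that both bond changes would be roughly midway in bond order, so it guessed a central transition state.

Now the calculation, beginning with the bond that breaks. The ether bond starts with O1-C7 at 1.43 Å at the reactant end of the path, and the optimised saddle point has O1-C7 at 2.04 Å at the transition state. On this length, the forecast of 1.95 Å for O1-C7 is 0.09 Å shorter than the calculated value and counts as a hit.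

What of the bond that forms? The same structure shows C3-C4 at 2.50 Å, and the path ends with C3-C4 at 1.55 Å at the product end of the path. The blind forecast of 2.25 Å for C3-C4 at the transition state is 0.25 Å shorter than the calculated value.

How far has each bond come? A convention is needed here: by bond order is meant the Wiberg bond order in the IAO basis, by charge the IAO charge, at B3LYP-D3(BJ)/def2-SVP. On that measure O1-C7 stands at 63% of its change in bond order at the transition state, while C3-C4 stands at 25% of its change in bond order. C3-C4 thus falls short of the forecaster's guess that it would be roughly midway. The saddle point carries an O1-C7 bond order of 0.34 and a C3-C4 bond order of 0.24. The other four bonds of the ring can be read in the same way. Among them are a C2-O1 bond order of 1.44 and a C7-C8 bond order of 1.45. The remaining pair has a C3-C2 bond order of 1.49 and a C8-C4 bond order of 1.50. For the two bonds that are made and broken, on average the two forming and breaking bonds stand at 44% of their change in bond order. As to the position of the saddle point on the path, the blind forecast that the transition state would be central holds: the transition state is central.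

What does the oxygen carry? O1 has a charge of -0.32 e on O1 at the reactant end of the path and a charge of -0.44 e on O1 at the transition state.

How high is the climb? For the energies, the level is ωB97M-V/def2-TZVP//B3LYP-D3(BJ)/def2-SVP in the gas phase and the energies are given in electronic energy, unless something else is named; a barrier is counted from the minimum at the reactant end of the path. Across the whole step the computation yields a reaction energy of -14.5 kcal/mol in electronic energy between the minima at the two ends of the path at ωB97M-V/def2-TZVP//B3LYP-D3(BJ)/def2-SVP in the gas phase. The boat saddle point stands behind a 36.3 kcal/mol barrier in electronic energy above the minimum at the reactant end of the path at ωB97M-V/def2-TZVP//B3LYP-D3(BJ)/def2-SVP in the gas phase. For this quantity, the blind forecast of 32.0 kcal/mol for the barrier in electronic energy above the minimum at the reactant end of the path at ωB97M-V/def2-TZVP//B3LYP-D3(BJ)/def2-SVP in the gas phase lies 4.3 kcal/mol under the calculated value.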